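`c1c(cc(C)cc1)CSc1[nH]c(=O)[c:8]([c:1](-[c:9]2[cH:7]cc(F)c[c:5]2[F:4])[n:6]1)[C:3]#N`

The molecule joins a pyrimidinone ring to a difluorophenyl ring by the single bond C9-C1, with a cyano group on C8: `c1c(cc(C)cc1)CSc1[nH]c(=O)[c:8]([c:1](-[c:9]2[cH:7]cc(F)c[c:5]2[F:4])[n:6]1)[C:3]#N`. On the pyrimidinone, a sulfur bridge leads through a methylene group to a methyl-bearing benzene ring, and this chain stays outside the moving part. The moving part is the difluorophenyl ring, attached to the pyrimidinone through C9-C1 alone. The origin of both energies and geometries is OrbMol v2, a neural network potential. Of the four atoms beside the axis, C7 bears a hydrogen, C5 bears a fluorine, N6 is bare and C8 bears a cyano group. The step is the passage of two joined aromatic rings through one plane. At the saddle point C5 faces N6 and C7 faces C8. A second flat form, C5 beside C8, was left out.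

The forecaster began with the flanks of C1, noting a bare ring nitrogen on one side and the cyano-bearing C8 on the other, with fluorine and hydrogen on the facing phenyl ring. In the flat form at issue, the forecaster saw fluorine pressed against the lone pair of N6, an electrostatic repulsion at close range with little bulk behind it. H7 was judged to push into the cyano carbon C3, a moderate clash, as the slim linear group still lay near the ring plane. Both contacts looked unfavourable but neither severe, and the forecaster considered the opposite flat form to pair a friendly hydrogen and nitrogen with a crowded fluorine and cyano. Conjugation between the electron-poor heteroring and the phenyl ring seemed to repay part of the penalty on flattening. With a substituent on each side of the bond, the forecaster placed the start at a wider twist than in a biaryl with a single ortho group. The barrier through the plane was judged modest, given the small fluorine and the bare nitrogen at a flanking position.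

The measure is gas-phase electronic energy, from the starting form. The calculation yields a barrier of 7.0 kcal/mol. The path started from a single starting conformer. The forecast of 4.0 kcal/mol for the barrier proved 3.0 kcal/mol too low. Counted from the start, the final form is 1.6 kcal/mol higher. The same profile gives a return barrier of 5.4 kcal/mol. The potential was trained to match ωB97M-V/def2-TZVPD. The geometry along the path can now be read atom by atom. Before the turn the twist about C9-C1 is about 50°, at the transition state 2°, after the turn about 55°. The guess for the twist at the start, 47°, lay about 3° too narrow. The torsion C5-C9-C1-C8 measures -179° at the saddle. At the saddle point, where C5 meets N6, F4···N6 is down to 2.55 Å. At the transition state, where C7 meets C8, H7···C3 is down to 2.15 Å. Before the turn C9-C1 is 1.48 Å, at the transition state 1.49 Å, after the turn 1.48 Å. The angle C9-C1-C8 is 123° before the turn, 125° in the transition state and 121° after the turn.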